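What number is "the barrier" of the step `C[C:4](=[CH2:8])[C:7](c1cc(F)cc(F)c1)=[N+:5]=[N-:1]>>C[C:4]1=[C:7](c2cc(F)cc(F)c2)[N:5]=[N:1][CH2:8]1`, and how far does it move with the kind of energy, the level and the surrounding medium?

One new bond has to be made, C8-N1, joining the terminal nitrogen to the methylene end of the vinyl group. No bond is drawn as breaking. C4-C7 rises to a double bond, and C8-C4 and C7-N5 each drop to a single bond. C7 bears the difluorophenyl group and C4 bears the methyl group. The product carries a five-membered ring. As drawn, from left to right, this step is a 1,5-electrocyclisation of a vinyldiazo compound to a 3H-pyrazole.

How high is the saddle point above the reactant? How far does that figure move from one kind of energy to the next, from one level to the next, and with a solvent model around the molecule? Unless something else is named, an energy here is an electronic energy at ωB97M-V/def2-TZVP on geometries from B3LYP-D3(BJ)/def2-SVP in the gas phase and a barrier is counted from the reactant at its lowest located minimum. For this step the calculation arrives at a 25.1 kcal/mol barrier at ωB97M-V/def2-TZVP//B3LYP-D3(BJ)/def2-SVP in the gas phase, in electronic energy, above the reactant at its lowest located minimum.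

The kinds of energy come first. Zero-point energy enters and gives a 24.3 kcal/mol barrier at ωB97M-V/def2-TZVP//B3LYP-D3(BJ)/def2-SVP in the gas phase, in electronic energy with zero-point energy, above the reactant at its lowest located minimum. Enthalpy gives a 23.6 kcal/mol barrier at ωB97M-V/def2-TZVP//B3LYP-D3(BJ)/def2-SVP in the gas phase, in enthalpy, above the reactant at its lowest located minimum. Harmonic free energy gives a 25.1 kcal/mol barrier at ωB97M-V/def2-TZVP//B3LYP-D3(BJ)/def2-SVP in the gas phase, in free energy (harmonic, 1 atm), above the reactant at its lowest located minimum. The treatment of the low modes after Grimme gives a 24.9 kcal/mol barrier at ωB97M-V/def2-TZVP//B3LYP-D3(BJ)/def2-SVP in the gas phase, in free energy (low modes after Grimme, 1 atm), above the reactant at its lowest located minimum. The standard state of a dissolved species names the concentration at which that species is taken to stand when its free energy is counted. On the molar standard state, harmonic free energy gives a 25.1 kcal/mol barrier at ωB97M-V/def2-TZVP//B3LYP-D3(BJ)/def2-SVP in the gas phase, in free energy (harmonic, 1 M), above the reactant at its lowest located minimum. The low-mode treatment on that same state gives a 24.9 kcal/mol barrier at ωB97M-V/def2-TZVP//B3LYP-D3(BJ)/def2-SVP in the gas phase, in free energy (low modes after Grimme, 1 M), above the reactant at its lowest located minimum.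

Next the geometries stay in place while the electronic method varies. With the saddle point and the minima on both sides kept as optimised at B3LYP-D3(BJ)/def2-SVP, the barrier in electronic energy above the reactant at its lowest located minimum in the gas phase comes to 23.9 kcal/mol at B3LYP-D3(BJ)/def2-SVP, 22.6 kcal/mol at B3LYP-D3(BJ)/6-31G(d), 26.7 kcal/mol at M06-2X/6-31G(d), 28.2 kcal/mol at M06-2X/def2-TZVP and 25.1 kcal/mol at ωB97M-V/def2-TZVP. Each of these can also be set against the level of the geometries. From B3LYP-D3(BJ)/def2-SVP to B3LYP-D3(BJ)/6-31G(d)//B3LYP-D3(BJ)/def2-SVP the barrier, counted from the reactant at its lowest located minimum, falls by 1.3 kcal/mol; both barriers are in electronic energy in the gas phase. Likewise, from B3LYP-D3(BJ)/def2-SVP to M06-2X/6-31G(d)//B3LYP-D3(BJ)/def2-SVP the barrier, counted from the reactant at its lowest located minimum, rises by 2.8 kcal/mol; both barriers are in electronic energy in the gas phase. In the same way, from B3LYP-D3(BJ)/def2-SVP to M06-2X/def2-TZVP//B3LYP-D3(BJ)/def2-SVP the barrier, counted from the reactant at its lowest located minimum, rises by 4.3 kcal/mol; both barriers are in electronic energy in the gas phase.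

The continuum solvents come last. At B3LYP-D3(BJ)/def2-SVP, in electronic energy, a conductor-like polarizable continuum model of toluene in place of the gas phase moves the barrier, counted from the reactant at its lowest located minimum, by 0.4 kcal/mol: the two values count as about the same. At B3LYP-D3(BJ)/def2-SVP, in electronic energy, the SMD (solvation model based on density) continuum model of toluene in place of the gas phase moves the barrier, counted from the reactant at its lowest located minimum, by 0.7 kcal/mol: the two values count as about the same. Then comes the second solvent. At B3LYP-D3(BJ)/def2-SVP, in electronic energy, a conductor-like polarizable continuum model of acetonitrile in place of the gas phase moves the barrier, counted from the reactant at its lowest located minimum, by 0.7 kcal/mol: the two values count as about the same. At B3LYP-D3(BJ)/def2-SVP, in electronic energy, the SMD (solvation model based on density) continuum model of acetonitrile in place of the gas phase lowers the barrier, counted from the reactant at its lowest located minimum, by 1.3 kcal/mol.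

Where does the step lead? The step has a -11.9 kcal/mol reaction energy at B3LYP-D3(BJ)/def2-SVP in the gas phase, in electronic energy, between the minima at the two ends of the path. The step has a -17.1 kcal/mol reaction energy at ωB97M-V/def2-TZVP//B3LYP-D3(BJ)/def2-SVP in the gas phase, in electronic energy, between the minima at the two ends of the path.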